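The forecaster could see the drawn structures, the bonds that change, and the level and medium of the calculation; it could see no computed energy, length or bond order. The starting molecule is `C[CH:1]([OH:5])[CH:3](O)[C:2](N)=O`. C1 carries a methyl group and the hydroxyl oxygen O5. Its neighbour C3 carries a second hydroxyl group and the amide carbon C2. The products are `C/[CH:1]=[CH:3]/O` and `N[C:2](=O)[OH:5]`. To get from one side to the other, O5 has to move across. C1-O5 breaks, C2-O5 forms, and C3-C2 breaks. The drawn structures also show that C3-C1 rises to a double bond. The reacting atoms C1, O5, C2 and C3 form a ring of four atoms at the transition state.

From this small ring the forecaster reasoned that the changing bonds would be poorly able to share their electrons. A very costly step was therefore expected. The forecaster thought that some groups would help. The amide carbon was expected to welcome the incoming oxygen, and the amino group was thought to steady the fragment that departs with it. In the forecaster's view these aids could not outweigh the cost of the four-centre arrangement. On the look of the saddle point, the forecaster argued that the making of the new carbon-oxygen bond should run along with the two cleavages. A central transition state was therefore expected, and both breaking bonds were pictured as stretched to a comparable degree but not yet gone.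

The geometry comes before the energy. The carbon-carbon bond that has to be given up starts in the optimised structure with C3-C2 at 1.54 Å at the reactant end of the path, and the saddle point shows C3-C2 at 1.75 Å at the transition state. For this distance, the forecast of 2.12 Å for C3-C2 was 0.37 Å too long. The carbon-oxygen bond on the other side of the ring starts with C1-O5 at 1.41 Å at the reactant end of the path and is found with C1-O5 at 2.04 Å at the transition state. The forecast of 2.02 Å for C1-O5 was 0.02 Å too short, which counts as a hit. The new bond completes the ring: the calculation has C2-O5 at 1.56 Å, on its way to C2-O5 at 1.34 Å at the product end of the path.

Lengths of different kinds of bond are hard to set side by side, and bond orders serve as a common scale. A word on terms: by bond order is meant the Wiberg bond order in the IAO basis, by charge the IAO charge, at B3LYP-D3(BJ)/def2-SVP. On that scale the saddle point carries a bond order of 0.69 for C2-O5 at the transition state and a bond order of 1.19 for C3-C1. For the two bonds that are given up, the bond order of C1-O5 at the transition state, 0.31, is smaller than that of C3-C2, 0.62. Expressed as progress, C2-O5 stands at 62% of its change in bond order at the transition state, C3-C2 stands at 33% of its change in bond order, and C1-O5 stands at 69% of its change in bond order. Accordingly, at the transition state, C3-C2 is less advanced than C1-O5, and at the transition state, C3-C2 is less advanced than C2-O5. The two breaking bonds are thus stretched less evenly than the forecaster had pictured. Followed over the whole route, along the path C2-O5 and C1-O5 change together, while along the path C3-C2 lags behind C1-O5; throughout, the path has a single stage. The average settles where the saddle point stands: on average the three forming and breaking bonds stand at 55% of their change in bond order at the transition state. As to its position, the blind forecast that the transition state would be central holds: this is a central transition state.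

What remains is the cost of the passage. The convention for the energies is this: barriers are counted from the minimum at the reactant end of the path; unless something else is named they are given in electronic energy, in the gas phase, at ωB97M-V/def2-TZVP//B3LYP-D3(BJ)/def2-SVP. The two ends of the route are linked by a reaction energy of -1.1 kcal/mol in electronic energy between the minima at the two ends of the path at ωB97M-V/def2-TZVP//B3LYP-D3(BJ)/def2-SVP in the gas phase. Between them the four-membered ring demands a 68.2 kcal/mol barrier in electronic energy above the minimum at the reactant end of the path at ωB97M-V/def2-TZVP//B3LYP-D3(BJ)/def2-SVP in the gas phase. On this height, the blind forecast of 62.0 kcal/mol for the barrier in electronic energy above the minimum at the reactant end of the path at ωB97M-V/def2-TZVP//B3LYP-D3(BJ)/def2-SVP in the gas phase was 6.2 kcal/mol too low.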